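Question: for the loss of acetic acid from `C[C:5](=[O:9])[O:7][CH2:1][CH2:2][S@](C)=O`, how does the computed barrier differ from one level of theory to another when the geometries stay the same?

At the saddle point the reacting atoms form a ring of six: H2, C2, C1, O7, C5 and O9. With labels, the step is `C[S@](=O)[CH2:2][CH2:1][O:7][C:5](C)=[O:9]>>C[C:5]([OH:9])=[O:7].C[S@](=O)[CH:2]=[CH2:1]`. In the reactant, C2 carries H2 and the sulfinyl group, and its neighbour C1 is bound to the ester oxygen O7. The carbonyl oxygen O9 of the same acetate group takes up the hydrogen. One bond forms, H2-O9. Two bonds break, H2-C2 and C1-O7. C2-C1 rises to a double bond, which leaves the vinyl sulfoxide `C=C[S@](C)=O`. Within the acetate, O7-C5 rises to a double bond and C5-O9 drops to a single bond, so the two oxygens exchange their roles and `CC(=O)O` departs.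

The saddle point and the minima on both sides were optimised at B3LYP-D3(BJ)/def2-SVP; every other level is a single point on those structures. What does each of the other two levels do to the barrier, and how high does the barrier stand at each?

The convention comes before any energy: the level is B3LYP-D3(BJ)/def2-SVP in the gas phase and the energies are given in electronic energy, unless something else is named; a barrier is counted from the reactant at its lowest located minimum.

The shifts are taken in turn, starting with the level that keeps the name of the method and carries the other basis set: in electronic energy in the gas phase, the change from B3LYP-D3(BJ)/def2-SVP to B3LYP-D3(BJ)/def2-TZVP//B3LYP-D3(BJ)/def2-SVP moves the barrier, counted from the reactant at its lowest located minimum, by 0.0 kcal/mol, which counts as about the same. Next comes the remaining level: in electronic energy in the gas phase, the change from B3LYP-D3(BJ)/def2-SVP to M06-2X/def2-TZVP//B3LYP-D3(BJ)/def2-SVP raises the barrier, counted from the reactant at its lowest located minimum, by 4.4 kcal/mol.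

Now the barriers themselves, in the same order of levels. For this elimination, with the saddle point and the minima on both sides kept as optimised at B3LYP-D3(BJ)/def2-SVP, the barrier in electronic energy above the reactant at its lowest located minimum in the gas phase comes to 45.1 kcal/mol at B3LYP-D3(BJ)/def2-SVP, 45.1 kcal/mol at B3LYP-D3(BJ)/def2-TZVP and 49.6 kcal/mol at M06-2X/def2-TZVP.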